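Student: Could you walk me along the path of this ring closure, from the open chain to the ring?

Tutor: Gladly. We start with the drawing: `CC(=O)OC[C:3]#[N+:7][CH-:4][C:6](C)=[CH2:2]>>CC(=O)OC[C:3]1=[N:7][CH:4]=[C:6](C)[CH2:2]1`. Take the left side atom by atom. C3 carries a methylene group, and that methylene group holds the oxygen of an acetate ester. C3 is triply bonded to N7, which bears the formal positive charge. Next to N7 stands C4, with one hydrogen and the formal negative charge. C4 is joined to C6, and C6 bears a methyl group and a double bond to C2, a methylene end. So the open chain runs C3, N7, C4, C6, C2, and its two terminal atoms are C3 and C2. On the right, the ester group and the methyl group sit where they sat, C4 keeps its hydrogen, and C2 now stands between C3 and C6. The product as drawn holds a five-membered ring and carries no formal charges.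

The step drawn here, read from left to right, is a 1,5-electrocyclisation of a C-vinyl nitrile ylide.

One convention before we compare the two sides: bond orders are Wiberg bond orders in the IAO basis. Reading left against right, C3-C2 forms as the new bond. C3-N7 drops to a double bond, C6-C2 drops to a single bond, and C4-C6 rises to a double bond.

With those bonds in view, we walk the path, and energies enter here: unless something else is named, an energy here is an electronic energy at B3LYP-D3(BJ)/def2-SVP in the gas phase, and a barrier is counted from the minimum at the reactant end of the path. Now look at C3-C2: once 2% of the stretch of the path in which the bonds change lies behind, the electronic energy at B3LYP-D3(BJ)/def2-SVP in the gas phase has come to 9.3 kcal/mol above the minimum at the reactant end of the path; C3-C2 measures 2.83 Å (bond order 0.13).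

How high is the barrier? The climb comes out as a 12.7 kcal/mol barrier at B3LYP-D3(BJ)/def2-SVP in the gas phase, in electronic energy, above the minimum at the reactant end of the path, with an 11.0 kcal/mol barrier at ωB97M-V/def2-TZVP//B3LYP-D3(BJ)/def2-SVP in the gas phase, in electronic energy, above the minimum at the reactant end of the path right beside it.

Where does the transition state lie? 34% of the stretch of the path in which the bonds change lies before the transition state. Judged by how far the bond change has come at the transition state, 24% (under 40% early, over 60% late), the transition state is early; the per cent of the stretch says where it lies on the way, which is another measure.

At which place in the stretch does C3-C2 reach the midpoint of its change? C3-C2 has made half of its change by 54% of the stretch of the path in which the bonds change.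

Look once more at C3-C2: once 73% of the stretch of the path in which the bonds change lies behind, the electronic energy at B3LYP-D3(BJ)/def2-SVP in the gas phase has come to 2.3 kcal/mol below the minimum at the reactant end of the path; C3-C2 measures 1.97 Å (bond order 0.77). The point at 73% of that stretch is not the path's end: its energy stands 37.5 kcal/mol above the minimum at the product end of the path. The step as drawn has a -39.8 kcal/mol reaction energy at B3LYP-D3(BJ)/def2-SVP in the gas phase, in electronic energy, between the minima at the two ends of the path. B3LYP-D3(BJ)/def2-SVP puts this step's reaction energy too high: on the same geometries ωB97M-V/def2-TZVP gives -47.7 kcal/mol.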